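Which groups sit on the reacting atoms? In `C=[C:9](C)[NH2:1]` the carbon C9 carries three things: the amino nitrogen N1, a methyl group, and a double bond to a terminal methylene carbon. In `N[CH:8]=[CH2:6]` the carbon C8 bears an amino group of its own and is doubly bonded to the terminal carbon C6.

What has to change to reach `C=[C:9](C)[CH2:6][CH:8](N)[NH2:1]`? C9-C6 forms and N1-C8 forms, while C9-N1 breaks. C8-C6 drops to a single bond. C8 ends with two amino groups, and C9 keeps its methyl group and its double bond to the methylene carbon. The reacting atoms C9, C6, C8 and N1 form a ring of four atoms at the transition state.

What would one expect from the structures alone? The forecaster reasoned that C6 would be the nucleophilic end of its partner, pushed by the lone pair of the neighbouring amino group. It reasoned that C9 should offer no electrophilic site, and that the lone pair on N1 should be shared with the double bond and make the bond from C9 to N1 strong. The forecaster concluded that loosening this bond would be the hardest part and should therefore begin before N1 finds C8. The forecaster pictured one transition state with two stages, the carbon-carbon bond and the loss of the carbon-nitrogen bond being expected to come ahead of the capture of nitrogen at C8. Since the product would give up the conjugation of both partners, the forecaster thought the step should cost energy and expected a late transition state. The barrier was expected to reflect the lost conjugation and an unfavourable four-centre exchange.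

What do the words mean along the path? Throughout, bond orders are Wiberg bond orders in the IAO basis and charges are IAO charges. For the energies, what follows is electronic energy at B3LYP-D3(BJ)/def2-SVP in the gas phase wherever nothing else is named, with each barrier counted from the complex of the two partners.

Where does the top of the path lie, and how do the three bonds stand there? In the calculation, at 56% of the stretch of the path in which the bonds change the electronic energy at B3LYP-D3(BJ)/def2-SVP in the gas phase is 66.6 kcal/mol above the complex of the two partners, with C9-C6 at 1.64 Å (bond order 0.83), N1-C8 at 1.93 Å (0.49), C9-N1 at 1.55 Å (0.84). On its position, the blind forecast that the transition state would be late does not hold: judged by how far the bond changes have come, the transition state is central.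

How high is that top? The optimised saddle point corresponds to a barrier of 66.6 kcal/mol in electronic energy above the complex of the two partners at B3LYP-D3(BJ)/def2-SVP in the gas phase. On the same geometry the second functional gives a barrier of 67.0 kcal/mol in electronic energy above the complex of the two partners at ωB97M-V/def2-TZVP//B3LYP-D3(BJ)/def2-SVP in the gas phase. Concerning the height, the blind forecast of 46.0 kcal/mol for the barrier in electronic energy above the complex of the two partners at B3LYP-D3(BJ)/def2-SVP in the gas phase came out 20.6 kcal/mol too low.

In what order do the bonds change? For the carbon-carbon bond and the new bond to nitrogen, along the path C9-C6 changes before N1-C8. For the two bonds to N1, the blind forecast that C9-N1 would change before N1-C8 along the path does not hold: along the path N1-C8 changes before C9-N1.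

Does the path divide into parts? The forecast that the path would run in two stages does not hold: the path has a single stage.

What remains at the product end? The thing to look at there is the separation of C9 and N1, beside the two new bonds: at 99% of the stretch of the path in which the bonds change the electronic energy at B3LYP-D3(BJ)/def2-SVP in the gas phase is 17.4 kcal/mol above the complex of the two partners, with C9-C6 at 1.54 Å (bond order 0.99), N1-C8 at 1.48 Å (0.97), C9-N1 at 2.11 Å (0.12).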